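`Fc1ccc([N:8]=[N+:7]=[N-:4])cc1.Cl[C:9]#[CH:6]>>Fc1ccc(-[n:8]2[n:7][n:4][c:9](Cl)[cH:6]2)cc1`

`Fc1ccc([N:8]=[N+:7]=[N-:4])cc1.C[C:9]#[CH:6]>>C[c:9]1[n:4][n:7][n:8](-c2ccc(F)cc2)[cH:6]1`

The two reactions shown share their class: either one, taken from left to right as drawn, is a 1,3-dipolar cycloaddition of an azide to an alkyne.

Both reactions start from the same azide, `[N-:4]=[N+:7]=[N:8]c1ccc(F)cc1`, whose chain of three nitrogen atoms consists of N8, bonded to the fluorophenyl ring, the central N7 and the terminal N4. Its partner on the left-hand side is a terminal alkyne with the triple bond C6-C9, and C6 carries a hydrogen atom. In the chloro member this partner is `[CH:6]#[C:9]Cl`; in the methyl member it is `[CH:6]#[C:9]C`. The right-hand side of each member is one molecule, built around a five-membered ring of three nitrogen atoms and two carbon atoms: `Fc1ccc(-[n:8]2[cH:6][c:9](Cl)[n:4][n:7]2)cc1` for the chloro member and `C[c:9]1[cH:6][n:8](-c2ccc(F)cc2)[n:7][n:4]1` for the methyl member. In it the chain N8, N7, N4 is closed through C9 and C6. N8-C6 forms and N4-C9 forms. C6-C9 is a triple bond on the left-hand side and a bond of the ring on the right-hand side, so the triple bond is gone. The one changed group is the substituent on C9: a chlorine atom in the chloro member, a methyl group in the methyl member. On both sides it sits directly on C9, an atom whose bonds change; on the right-hand side C9 is the ring carbon bonded to N4, so the group also stands next to N4.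

Neither the kind of energy nor the medium changes: each number is an electronic reaction energy in the gas phase; two reaction energies within 1.0 kcal/mol of each other are too close to call; otherwise the more negative one is named as the lower; for both members the reaction energy is taken between the separate, relaxed molecules of the two sides, right-hand side less left-hand side; the structures of reactants and products were optimised once, at B3LYP-D3(BJ)/def2-SVP, and both levels use them.

For the reaction energy at M06-2X/def2-TZVP the calculation returns -72.1 kcal/mol for the chloro member and -67.6 kcal/mol for the methyl member: the chloro member is lower in reaction energy by 4.5 kcal/mol.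

At ωB97M-V/def2-TZVP the chloro member shows a reaction energy of -76.2 kcal/mol, the methyl member one of -71.1 kcal/mol; the two differ by 5.1 kcal/mol, with the chloro member the lower.

The difference, the methyl member's reaction energy less the chloro member's, is what a formal exchange would cost or give: the methyl member's reaction forwards together with the chloro member's backwards.

Between M06-2X/def2-TZVP and ωB97M-V/def2-TZVP the shifts in reaction energy are -4.1 kcal/mol for the chloro member, -3.5 kcal/mol for the methyl member; the difference between the two changes by 0.6 kcal/mol, from +4.5 kcal/mol to +5.1 kcal/mol.

For this class the count runs over 697 pairs, which draw on 504 reactions: by size, reaction energies shift by 3.5 kcal/mol in the median and differences change by 0.2 kcal/mol; eight in ten differences change by no more than 0.4 kcal/mol; for the 469 pairs that can be ranked at M06-2X/def2-TZVP, the ranking at ωB97M-V/def2-TZVP is the same in 432, reversed in none and too close to call in 37; this pair is one of the pairs counted for the class.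

If a pair is a new one of this class, the difference at M06-2X/def2-TZVP serves as the estimate at ωB97M-V/def2-TZVP, to within 0.4 kcal/mol eight times out of ten; the ranking is kept in 432 of 469 ranked pairs; a difference changes by 0.2 kcal/mol in the median, a reaction energy on its own shifts by 3.5 kcal/mol: at least twice as much; the 0.4 kcal/mol reflects how the differences scatter, not how accurate either level is.

Carried over unchanged, this pair's difference would be off by 0.6 kcal/mol, outside the 0.4 kcal/mol allowed; the chloro member stays the lower member, at M06-2X/def2-TZVP and at ωB97M-V/def2-TZVP.

How often such an estimate holds was counted on some computed cases of the class; for further cases it may hold less often.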